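I start with the groups on the reacting carbons in the drawing: `O=c1o[cH:9][cH:5][cH:4][c:8]1C(F)(F)F.FC(F)[C:1]#[CH:2]>>O=C1O[C@H:9]2[CH:5]=[CH:4][C@:8]1(C(F)(F)F)[C:1](C(F)F)=[CH:2]2`. The step drawn here, read from left to right, is a Diels-Alder reaction of a 2-pyrone with an alkyne.

The pyrone `O=c1o[cH:9][cH:5][cH:4][c:8]1C(F)(F)F` is a six-membered ring with one oxygen and a carbonyl group in it. At one end of its reacting stretch stands C8, which bears the trifluoromethyl group and is bonded directly to the carbonyl carbon. At the other end stands C9, which bears a hydrogen and is bonded directly to the ring oxygen. Between these two lie C4 and C5, each with one hydrogen on it. The alkyne `[CH:2]#[C:1]C(F)F` has a hydrogen on its terminal carbon, C2, and its other carbon, C1, bears the difluoromethyl group. So each molecule brings one reacting carbon with a fluorinated group on it and one reacting carbon with a hydrogen on it.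

Now the connections. C8 joins C1 and C9 joins C2, so two bonds form, C8-C1 and C9-C2, and nothing breaks outright. This pairing puts the two fluorinated groups on neighbouring carbons in the product `O=C1O[C@H:9]2[CH:5]=[CH:4][C@:8]1(C(F)(F)F)[C:1](C(F)F)=[CH:2]2`. The remaining changes are changes of bond order. With alternating bonds written into the pyrone, C5-C9 and C8-C4 are the double bonds, and C4-C5 is the single bond between them. C5-C9 drops to a single bond, C8-C4 drops to a single bond, and C4-C5 rises to a double bond. In the alkyne, C1-C2 drops from a triple bond to a double bond.

In the product, C8 is bonded to the carbonyl carbon, C4, C1 and the trifluoromethyl group. C9 is bonded to the ring oxygen, C5, C2 and its hydrogen. Three bridges of two atoms each now join C8 and C9: the carbonyl carbon with the ring oxygen, then C4-C5, then C1-C2. The carbonyl group and the ring oxygen keep their bonds as drawn, and C1 keeps the difluoromethyl group.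

Counted from the complex of the two partners, the energies are electronic, at B3LYP-D3(BJ)/def2-SVP in the gas phase; how far a bond has come is measured by the share made of its change in Wiberg bond order from end to end of the path. This step's barrier is 25.6 kcal/mol and its reaction energy -32.1 kcal/mol. The saddle point has C8-C1 at 2.42 Å (bond order 0.26) and C9-C2 at 2.09 Å (bond order 0.40). The 234 steps of its class, computed alike, have a median of 33% for how far the two forming bonds have come at the saddle point, and eight of ten lie between 31% and 35%; here it is 34% on the mean: this step lies at the upper edge of that span, within a point of its end. Up to a reaction energy of -32.0 kcal/mol, their median, these steps make up the more downhill half, with saddle points at a median of 32%; the other half at 34%: in this class the bonds have come less far at the saddle points of the more downhill steps; this step is of the more downhill half. Three classes, computed alike and ordered by their median reaction energies, each with that median and, behind it, the median of how far the bonds have come at its saddle points: 66 steps of the kind a 1,3-dipolar cycloaddition of a nitrile oxide to a nitrile: -52.6 kcal/mol, 21%; this step's own class, 234 steps: -32.0 kcal/mol, 33%; 35 steps of the kind a [2+2] cycloreversion of a cyclobutanone to a ketene and an alkene: +22.7 kcal/mol, 52%. Within 2 points of the median of this step's class: there lie eight of ten or more of its steps, and so much a next step of the class has to allow for; less far the more downhill that next step is.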